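Start with the groups you can read straight off the drawing on the board: `C/[N+:6]([CH2-:9])=[CH:5]/C#N.CC(C)(C)[C:3]#[CH:2]>>CC(C)(C)[C:3]1=[CH:2][CH2:9][N:6](C)[C@@H:5]1C#N`. The step drawn here, read from left to right, is a 1,3-dipolar cycloaddition of an azomethine ylide to an alkyne. What sits on the ylide, `C/[N+:6]([CH2-:9])=[CH:5]/C#N`? Its nitrogen, N6, carries a methyl group and a formal plus charge. On one side of N6 stands C9, a methylene end with two hydrogens and a formal minus charge. On the other side stands C5, double-bonded to N6, with one hydrogen and a cyano group. And what sits on the alkyne, `CC(C)(C)[C:3]#[CH:2]`? C3 carries a tert-butyl group, and C2, its partner in the triple bond, carries one hydrogen. You therefore have two unlike carbon ends on each molecule: a methylene end and a cyano-bearing carbon on the ylide, a hydrogen-bearing carbon and a tert-butyl-bearing carbon on the alkyne. Which end meets which? The labels tell you. C5-C3 forms, joining the cyano-bearing carbon to the tert-butyl-bearing carbon, and C9-C2 forms, joining the methylene end to the hydrogen-bearing carbon. Two bonds form in this step. And the triple bond? C3-C2 is drawn as a double bond in the product, `CC(C)(C)[C:3]1=[CH:2][CH2:9][N:6](C)[C@@H:5]1C#N`, where C5-N6 has dropped from a double bond to a single bond. What is new there? You now have a five-membered ring of four carbons and one nitrogen, with the double bond inside it. N6 bears its methyl group and no formal charge, C9 is a ring methylene, and C5 is a stereocentre holding its hydrogen and its cyano group. Barriers from the complex of the two partners, in electronic energy, in the gas phase, on geometries optimised at B3LYP-D3(BJ)/def2-SVP. Counted from the separated molecules this step's barrier at B3LYP-D3(BJ)/def2-SVP is 1.7 kcal/mol: the two first bind to a complex 6.4 kcal/mol below them, and it is from that complex that the climb to the saddle point starts; so the barriers here count from it. The depth of the complex is no sharp number here: in a double-zeta basis close partners borrow each other's basis functions, and that lowers both the complex and the transition state by a few kcal/mol against the separated molecules. The barrier of this step: 8.1 kcal/mol at B3LYP-D3(BJ)/def2-SVP; 9.1 kcal/mol at ωB97M-V/def2-TZVP; the move, +1.0 kcal/mol. For that change the class's median is +1.1 kcal/mol over 137 steps computed alike; eight of ten lie between 0.0 kcal/mol and +1.7 kcal/mol; this step lies inside that span. The barrier at B3LYP-D3(BJ)/def2-SVP with the class's median added came within 1.1 kcal/mol of the barrier at ωB97M-V/def2-TZVP in eight of ten or more of these steps: allow for as much on a next step of the class. For this step too the sum came within the allowance: 9.2 kcal/mol, 0.1 kcal/mol from its barrier at ωB97M-V/def2-TZVP; without the median added the miss is 1.0 kcal/mol; this step is itself among the 137 steps counted.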